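What barrier does the step `CC(C)(C)O[C:8]1=[C:7](C)[C:9](=[O:3])[C:2](=[O:1])[O:10]1>>CC(C)(C)O[C:8]([C:7](C)=[C:9]=[O:3])=[O:10].[C-:2]#[O+:1]` have at each level of theory applied to one set of geometries, and how far does each single point stand from the geometry's own level?

The ring of the reactant has five atoms: C8, C7, C9, C2 and O10. C8 carries the tert-butoxy group and is double-bonded to C7, which carries the methyl group. C9 and C2 are neighbouring carbonyl carbons, and O10 links C2 back to C8. Across the arrow, C2 leaves with its oxygen O1 as carbon monoxide, so O10-C2 and C2-C9 both break. O10-C8 rises to a double bond, C7-C8 drops to a single bond, C9-C7 rises to a double bond, and C2-O1 rises to a triple bond. The step drawn here, read from left to right, is a loss of carbon monoxide from a furan-2,3-dione to an alpha-oxoketene.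

The saddle point and the minima on both sides were optimised at B3LYP-D3(BJ)/def2-SVP, and every other level is a single point on those geometries. How high is the saddle point at each level? What reaction energy comes with each? By how much does each single point stand apart from the geometry's own level?

The level is B3LYP-D3(BJ)/def2-SVP in the gas phase and the energies are given in electronic energy, unless something else is named; a barrier is counted from the reactant at its lowest located minimum. For the step as optimised, the calculation finds a barrier of 21.4 kcal/mol in electronic energy above the reactant at its lowest located minimum at B3LYP-D3(BJ)/def2-SVP in the gas phase. The first single point gives a barrier of 20.0 kcal/mol in electronic energy above the reactant at its lowest located minimum at M06-2X/6-311+G(d,p)//B3LYP-D3(BJ)/def2-SVP in the gas phase. The second yields a barrier of 21.0 kcal/mol in electronic energy above the reactant at its lowest located minimum at M06-2X/def2-TZVP//B3LYP-D3(BJ)/def2-SVP in the gas phase. The third brings a barrier of 25.3 kcal/mol in electronic energy above the reactant at its lowest located minimum at PBE0-D3(BJ)/def2-TZVP//B3LYP-D3(BJ)/def2-SVP in the gas phase. The fourth gives a barrier of 25.7 kcal/mol in electronic energy above the reactant at its lowest located minimum at ωB97X-D/def2-SVP//B3LYP-D3(BJ)/def2-SVP in the gas phase.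

Now the two sides of the arrow, taken in the same order. The geometry's own level gives a reaction energy in electronic energy between the separate, relaxed molecules of the two sides at B3LYP-D3(BJ)/def2-SVP in the gas phase that comes to 11.6 kcal/mol. The first single point gives a reaction energy in electronic energy between the separate, relaxed molecules of the two sides at M06-2X/6-311+G(d,p)//B3LYP-D3(BJ)/def2-SVP in the gas phase that comes to 3.1 kcal/mol. The second yields a reaction energy in electronic energy between the separate, relaxed molecules of the two sides at M06-2X/def2-TZVP//B3LYP-D3(BJ)/def2-SVP in the gas phase that comes to 4.2 kcal/mol. The third brings a reaction energy in electronic energy between the separate, relaxed molecules of the two sides at PBE0-D3(BJ)/def2-TZVP//B3LYP-D3(BJ)/def2-SVP in the gas phase that comes to 15.0 kcal/mol. The fourth gives a reaction energy in electronic energy between the separate, relaxed molecules of the two sides at ωB97X-D/def2-SVP//B3LYP-D3(BJ)/def2-SVP in the gas phase that comes to 12.2 kcal/mol.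

That leaves the barrier at each single point, set beside the barrier at the geometry's own level. For the first single point, set against B3LYP-D3(BJ)/def2-SVP, M06-2X/6-311+G(d,p)//B3LYP-D3(BJ)/def2-SVP lowers the barrier, counted from the reactant at its lowest located minimum, by 1.4 kcal/mol, both in electronic energy in the gas phase. For the second, set against B3LYP-D3(BJ)/def2-SVP, M06-2X/def2-TZVP//B3LYP-D3(BJ)/def2-SVP moves the barrier, counted from the reactant at its lowest located minimum, by 0.3 kcal/mol, which counts as about the same, both in electronic energy in the gas phase. For the third, set against B3LYP-D3(BJ)/def2-SVP, PBE0-D3(BJ)/def2-TZVP//B3LYP-D3(BJ)/def2-SVP raises the barrier, counted from the reactant at its lowest located minimum, by 4.0 kcal/mol, both in electronic energy in the gas phase. For the fourth, set against B3LYP-D3(BJ)/def2-SVP, ωB97X-D/def2-SVP//B3LYP-D3(BJ)/def2-SVP raises the barrier, counted from the reactant at its lowest located minimum, by 4.4 kcal/mol, both in electronic energy in the gas phase.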